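The nitrile oxide `Fc1ccc([C:4]#[N+:5][O-:3])cc1` has a fluorophenyl ring on its carbon C4. C4 is joined to N5, and N5 carries the terminal oxygen O3. The formal positive charge stands on N5 and the formal negative charge on O3. The alkene `O=C[C:7](Cl)=[CH2:2]` has two quite different ends. C2 is a bare methylene with two hydrogens, while C7 bears a chlorine and an aldehyde group. In either product C7 ends up as a ring carbon with four neighbours that are all heavy atoms.

Each end of the dipole has to meet one end of the alkene, and this opens a fork. On the substituted carbon at oxygen path, C4-C2 forms and O3-C7 forms, giving `O=C[C@@:7]1(Cl)[CH2:2][C:4](c2ccc(F)cc2)=[N:5][O:3]1`. On the substituted carbon at carbon path, C4-C7 forms and O3-C2 forms, giving `O=C[C@@:7]1(Cl)[CH2:2][O:3][N:5]=[C:4]1c1ccc(F)cc1`. In the same step on each path, C2-C7 drops to a single bond and C4-N5 drops to a double bond. Each product is a five-membered ring made of C2, C4, N5, O3 and C7, with the chlorine and the aldehyde group still on C7 and the fluorophenyl ring still on C4.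

The forecaster reasoned that C4 would bring its aryl ring against an already encumbered C7. The small oxygen O3 should reach C7 at little expense. The forecaster argued that the aldehyde group would pull electron density away from C2. C2 should then be the natural site for C4, which the forecaster mistook for the nucleophilic end of the dipole; in a nitrile oxide that end is the oxygen. The forecaster assumed that the chlorine would reinforce this polarization by stabilizing partial positive or radical-like character at C7, but that reasoning is probably mistaken, as stabilizing positive character at C7 would oppose the aldehyde's pull on C2. The forecaster judged that both arguments would point to C4 joining C2 and O3 joining C7. On the forecaster's mistaken view of the dipole, the rival path would have to bear both the mismatched polarity and the aryl ring against C7. The forecaster expected that the substituted carbon at oxygen path would have the lower barrier.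

Now the energies: what follows is electronic energy at ωB97M-V/def2-TZVP on geometries from B3LYP-D3(BJ)/def2-SVP in the gas phase wherever nothing else is named, with each barrier counted from the separated molecules. The blind forecast that the substituted carbon at oxygen path would have the lower barrier does not hold: the barrier in electronic energy above the separated molecules at ωB97M-V/def2-TZVP//B3LYP-D3(BJ)/def2-SVP in the gas phase on the substituted carbon at oxygen path, 10.5 kcal/mol, and that on the substituted carbon at carbon path, 10.7 kcal/mol, are about the same. Put as a gap, the barrier in electronic energy above the separated molecules at ωB97M-V/def2-TZVP//B3LYP-D3(BJ)/def2-SVP in the gas phase of the substituted carbon at carbon path and that of the substituted carbon at oxygen path lie 0.2 kcal/mol apart, which counts as about the same. The substituted carbon at oxygen path and the substituted carbon at carbon path lie too close to name a winner.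

The two saddle points can still be compared bond by bond. On both paths the reacting atoms form a ring of five atoms, and in both transition states the aldehyde's carbonyl group is s-cis to the reacting double bond C2-C7. Where C4 approaches C2, the optimised structure has C4-C2 at 2.13 Å and O3-C7 at 2.47 Å at the transition state of the substituted carbon at oxygen path. Where C4 approaches C7, the saddle point has C4-C7 at 2.27 Å and O3-C2 at 2.04 Å at the transition state of the substituted carbon at carbon path. Distances leave open how much bonding each contact carries, and bond orders speak to that. The bond orders are of Wiberg's kind, in the IAO basis, at B3LYP-D3(BJ)/def2-SVP.

How far have the forming bonds come at each saddle point? The mean share of their change in bond order that the two forming bonds have made at the transition state of the substituted carbon at oxygen path, 25%, is smaller than that at the transition state of the substituted carbon at carbon path, 32%. The transition state is early in both paths. Within the path that joins O3 to C7, the two forming bonds can be set side by side: at the transition state of the substituted carbon at oxygen path, O3-C7 is less advanced than C4-C2. How evenly do the two bonds of a path advance? One number for that is the synchronicity. The synchronicity at the transition state of the substituted carbon at oxygen path, 0.62, is smaller than that at the transition state of the substituted carbon at carbon path, 0.81.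

The products pose a separate question. One has the ring oxygen on C7, and the other has the ring oxygen on C2. The reaction energy in electronic energy between the separate, relaxed molecules of the two sides at ωB97M-V/def2-TZVP//B3LYP-D3(BJ)/def2-SVP in the gas phase on the substituted carbon at carbon path, -44.7 kcal/mol, is higher than that on the substituted carbon at oxygen path, -51.2 kcal/mol.

How far does the gap between the barriers hang on the method of calculation? The barrier in electronic energy above the separated molecules at B3LYP-D3(BJ)/def2-SVP in the gas phase on the substituted carbon at oxygen path, 4.9 kcal/mol, is lower than that on the substituted carbon at carbon path, 7.2 kcal/mol.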